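`CC(C)(c1ccc(F)cc1)[S@H+:5][SiH2-:2]>>CC(C)(c1ccc(F)cc1)[S:5][SiH3:2]`

`CC(C)CC(C)(C)[S@H+:5][SiH2-:2]>>CC(C)CC(C)(C)[S:5][SiH3:2]`

One class holds both reactions shown: taken from left to right as drawn, either one is a shift of a hydrogen from sulfur to silicon in the Lewis adduct of a silylene with a single thiol molecule, the second half of the insertion into the S-H bond, computed in the gas phase.

The 4-fluorophenyl member and the isobutyl member share the same three reacting atoms, S5, Si2 and H5, and S5 is bonded in both to a tertiary carbon bearing two methyl groups. On the left-hand side of each reaction stands the adduct: S5 carries H5, Si2 and the tertiary carbon, with a formal positive charge, and Si2, bonded to two hydrogens and S5, carries a formal negative charge. On the right-hand side stands a neutral molecule: S5 is bonded to Si2 and the tertiary carbon, and Si2 carries three hydrogens, the former H5 among them. The right-hand side has the Si2-H5 bond, which the left-hand side lacks; the S5-H5 bond is gone. The one group that is changed is the third substituent on the tertiary carbon. In the 4-fluorophenyl member it is an aryl ring with fluorine para to the point of attachment; in the isobutyl member it is a methylene carbon that carries an isopropyl group. This group stands on neither S5 nor Si2. It is bonded to the carbon next to S5, two bonds from S5 and three from Si2, on both sides of each reaction.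

Right-hand side less left-hand side, taken between the reactant and the product, each at its lowest located minimum: that is either member's reaction energy; reactants and products keep the structures optimised at B3LYP-D3(BJ)/def2-SVP, at whichever level their energy is computed; gas phase and electronic energy are common to the four reaction energies; two reaction energies within 1.0 kcal/mol of each other are too close to call; otherwise the more negative one is named as the lower. At B3LYP/def2-SVP the reaction energy of the 4-fluorophenyl member is -41.7 kcal/mol and that of the isobutyl member -41.7 kcal/mol, one and the same value to the tenth: no lower member is named. The reaction energies at B3LYP-D3(BJ)/def2-SVP are -42.6 kcal/mol (the 4-fluorophenyl member) and -40.9 kcal/mol (the isobutyl member): the 4-fluorophenyl member is lower in reaction energy by 1.7 kcal/mol. The difference, the isobutyl member's reaction energy less the 4-fluorophenyl member's, is itself a reaction energy: that of a formal exchange, the isobutyl member's reaction run forwards and the 4-fluorophenyl member's run backwards. From B3LYP/def2-SVP to B3LYP-D3(BJ)/def2-SVP, -0.9 kcal/mol is the shift of the 4-fluorophenyl member's reaction energy and +0.8 kcal/mol that of the isobutyl member's; that takes the difference from 0.0 kcal/mol to +1.7 kcal/mol: a change of 1.7 kcal/mol. In this class, where 123 pairs of 117 reactions are counted, a reaction energy shifts by 0.8 kcal/mol in the median, a difference by 1.1 kcal/mol (sizes only); eight in ten differences change by 2.2 kcal/mol at most; a lower member can be named at B3LYP/def2-SVP in 53 pairs: at B3LYP-D3(BJ)/def2-SVP the same member is lower in 26, the other in 5, and the call is too close in 22; this pair is one of the pairs counted for the class. If a further pair from the class is to be judged, carry the difference at B3LYP/def2-SVP over unchanged; eight times out of ten the difference at B3LYP-D3(BJ)/def2-SVP lies within 2.2 kcal/mol of that; the lower member stays the lower in 26 of 53 pairs that can be ranked; for a single reaction energy the median shift, 0.8 kcal/mol, is not above the 1.1 kcal/mol by which a difference changes; the accuracy of either level is not what these counts test. In this pair the difference changes by 1.7 kcal/mol, within the rule's 2.2 kcal/mol; at B3LYP/def2-SVP no lower member can be named, while at B3LYP-D3(BJ)/def2-SVP the 4-fluorophenyl member lies lower.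

How often such an estimate holds was counted on some computed cases of the class; for further cases it may hold less often.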